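Question: what does an ethylthio group on a diene terminus do to the ring closure `CCS/[CH:9]=[CH:3]/[CH:4]=[CH2:8].CC(=O)OC[CH:2]=[O:1]>>CCS[C@H:9]1[CH:3]=[CH:4][CH2:8][C@H:2](COC(C)=O)[O:1]1`, and what differs at its transition state from that of the hydrogen member?

As drawn, the diene `[CH2:8]=[CH:4]/[CH:3]=[CH:9]/SCC` carries the sulfur of its ethylthio group directly on C9, an atom that gains a bond, while the hydrogen member, the diene `[CH2:8]=[CH:4][CH:3]=[CH2:9]`, has only hydrogen there. The aldehyde `CC(=O)OC[CH:2]=[O:1]` is common to both members, with its acetoxymethyl group on the carbonyl carbon C2 and its oxygen labelled O1. Two bonds form, C8-C2 and C9-O1. C2-O1 drops to a single bond, and the product `CCS[C@H:9]1[CH:3]=[CH:4][CH2:8][C@H:2](COC(C)=O)[O:1]1` is a six-membered ring in which C9 bears both sulfur and O1. Within the diene, C8-C4 and C3-C9 drop to single bonds, and C4-C3 rises to a double bond.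

From the structures the forecaster reasoned that the sulfur would donate its lone pair into the diene. It reasoned that this should enlarge the orbital coefficient at C8 for the attack on C2. The forecaster expected the sulfur also to stabilise cationic character building at C9 as O1 approaches. The forecaster concluded that the ethylthio member should have the lower barrier by a definite gap.

What follows is electronic energy at ωB97M-V/def2-TZVP on geometries from B3LYP-D3(BJ)/def2-SVP in the gas phase, with each barrier counted from the separated molecules, wherever nothing else is named. The blind forecast that the ethylthio member would have the lower barrier holds: the barrier in electronic energy above the separated molecules at ωB97M-V/def2-TZVP//B3LYP-D3(BJ)/def2-SVP in the gas phase for the ethylthio member, 18.6 kcal/mol, is lower than that for the hydrogen member, 25.9 kcal/mol. On the size of the gap, the blind forecast of 4.0 kcal/mol for the gap by which the ethylthio member would lie below the other, both barriers taken in electronic energy above the separated molecules at ωB97M-V/def2-TZVP//B3LYP-D3(BJ)/def2-SVP in the gas phase, came out 3.3 kcal/mol too small. In the calculation, the barrier in electronic energy above the separated molecules at ωB97M-V/def2-TZVP//B3LYP-D3(BJ)/def2-SVP in the gas phase of the ethylthio member lies 7.3 kcal/mol below that of the hydrogen member. The method of the geometries gives its own pair of barriers: the barrier in electronic energy above the separated molecules at B3LYP-D3(BJ)/def2-SVP in the gas phase for the ethylthio member, 10.6 kcal/mol, is lower than that for the hydrogen member, 19.9 kcal/mol.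

Each member passes through an exo transition state in which the reacting atoms form a ring of six. By bond order is meant the Wiberg bond order in the IAO basis, by charge the IAO charge, at B3LYP-D3(BJ)/def2-SVP. The group stands on C9, and the bond that closes on that atom is C9-O1. The optimised structures give this comparison: C9-O1 at the transition state of the ethylthio member, 2.30 Å, is longer than that bond at the transition state of the hydrogen member, 2.04 Å. At the other terminus of the diene, C8-C2 at the transition state of the hydrogen member, 2.09 Å, is longer than that bond at the transition state of the ethylthio member, 1.90 Å. Within the ethylthio member, at the transition state of the ethylthio member, C9-O1 is less advanced than C8-C2. As for the position on the path, the transition state of the ethylthio member is early, and the transition state of the hydrogen member is central.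

Turning to charge, the charge on O1 at the transition state of the ethylthio member, -0.52 e, is more negative than that at the transition state of the hydrogen member, -0.44 e. Among the reacting carbons, the two members are about the same in the charge on C8, the charge on C9 and the charge on C2, all at the transition state. At the end of the step, the reaction energy in electronic energy between the separate, relaxed molecules of the two sides at ωB97M-V/def2-TZVP//B3LYP-D3(BJ)/def2-SVP in the gas phase for the hydrogen member, -27.8 kcal/mol, is higher than that for the ethylthio member, -30.9 kcal/mol.

Does the C8-C2 distance at the transition state go along with the barrier here?

In this pair the lower barrier in electronic energy above the separated molecules at ωB97M-V/def2-TZVP//B3LYP-D3(BJ)/def2-SVP in the gas phase goes with the shorter C8-C2 distance at the transition state.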